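What sits at the reacting atoms can be read straight off the drawing: `N#CC[N:4]=[N+:8]=[N-:9].C/[CH:5]=[CH:1]/CO>>C[C@@H:5]1[N:9]=[N:8][N:4](CC#N)[C@H:1]1CO`. The step drawn here, read from left to right, is a 1,3-dipolar cycloaddition of an azide to an alkene.

The azide is a chain of three nitrogens: N4, N8 and N9. N4 is the one joined to carbon. It carries a methylene group, and that methylene carries a cyano group, which puts the cyano carbon two bonds away from N4. N8, in the middle of the chain, is drawn with a positive formal charge. N9, at the free end, is drawn with a negative formal charge and bears no substituent. The alkene has its double bond between C1 and C5. C5 carries a methyl group and one hydrogen. C1 carries a hydroxymethyl group and one hydrogen, which puts the hydroxyl oxygen two bonds away from C1. The double bond is drawn trans, with the methyl and hydroxymethyl groups on opposite sides of it. The cyano and hydroxyl groups take no part in the bond changes.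

Each end of the azide meets one end of the alkene. Two bonds form: N4-C1 and N9-C5. The substituted nitrogen bonds to the carbon bearing the hydroxymethyl group, and the free end of the azide bonds to the carbon bearing the methyl group. In the same step, C1-C5 drops to a single bond and N4-N8 drops to a single bond. The product has a new ring of five atoms with no formal charges, a double bond drawn between N8 and N9, and two stereocentres as drawn, at C1 and C5.

Geometries from B3LYP-D3(BJ)/def2-SVP; on them electronic energies in the gas phase, barriers from the separated molecules. This step's barrier is 10.4 kcal/mol at B3LYP-D3(BJ)/def2-SVP and 15.3 kcal/mol at B3LYP-D3(BJ)/def2-TZVP: it moves by +4.9 kcal/mol. Its class, 443 steps computed alike, has a median of +4.2 kcal/mol for that change, with eight of ten from +3.4 kcal/mol to +5.3 kcal/mol: this step lies inside that span. A next step of this class computed alike: its barrier at B3LYP-D3(BJ)/def2-SVP plus the class's median, give or take 1.1 kcal/mol, is what to expect at B3LYP-D3(BJ)/def2-TZVP: it held in eight of ten or more of these steps. On this step itself 10.4 kcal/mol with the median added gives 14.6 kcal/mol, 0.7 kcal/mol from the 15.3 kcal/mol at B3LYP-D3(BJ)/def2-TZVP: within that allowance.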